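`C[C:6]1(O)N[C:9]1(N[C:2](O)=[O:1])[OH:4]`

Study note, one step, drawn from the groups outward. C9 carries the hydroxyl group O4-H4 and a side nitrogen that links it to C2, and C6 beside it carries a methyl group and a hydroxyl group of its own: `C[C:6]1(O)N[C:9]1(N[C:2](O)=[O:1])[OH:4]>>C[C:6]1(O)N[C:9](=[O:4])N[C:2]1(O)[OH:1]`. In this step, as in every member of its class, a carbon-carbon bond forms, a hydrogen-oxygen bond forms, a carbon-carbon bond breaks, a hydrogen-oxygen bond breaks, a carbon-oxygen single bond becomes a double bond and a carbon-oxygen double bond becomes a single bond; the members are steps that start from one molecule, all from two public data sets and recomputed here. The sorting looks at the changing bonds and at which of them share an atom, at nothing beyond in the molecule; the members hold up to 10 non-hydrogen atoms.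

In the reactant, C6 and C9 belong to a three-membered ring closed by a nitrogen that bears a hydrogen. C9 has four single bonds: to C6, to the ring nitrogen, to O4 and to the side nitrogen. C2 stands outside the ring as the carbon of a carbamic acid group, with a hydroxyl group, the carbonyl oxygen O1 and its bond to the side nitrogen. The shortest path from C2 to C6 runs through the side nitrogen and C9. The drawing has no formal charge on either side, and reactant and product are isomers.

Now the changes. C6-C9 breaks, which opens the three-membered ring, and C2-C6 forms. O4-H4 breaks and O1-H4 forms, which hands H4 from O4 to O1. C9-O4 rises to a double bond and C2-O1 drops to a single bond. At the saddle point C2, O1, H4, O4, C9 and C6 form a ring of six atoms.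

The product has a new five-membered ring of C2, C6, C9 and the two nitrogens. C9 is now a carbonyl carbon between those nitrogens, and C2 now bears two hydroxyl groups, one of them O1-H4.

In this class one molecule passes through the saddle point; its barriers here are measured from the minimum at the reactant end of the path, at B3LYP-D3(BJ)/def2-SVP, on that level's own geometries and harmonic frequencies, the gas ideal at 1 atm, 298.15 K. The Gibbs free energy of activation is the electronic barrier plus the changes in zero-point energy and thermal enthalpy, plus the entropy term, which is minus the temperature times the change in entropy. -1.7 kcal/mol: that is the correction of this step, whose barrier is 64.6 kcal/mol in electronic energy and 62.9 kcal/mol in free energy. -2.6 kcal/mol is the median correction over 162 of the class's steps, and -4.0 kcal/mol to -1.5 kcal/mol holds four in five of them; the step told here lies inside that range. An estimate for a further step of the class: its electronic barrier with 2.6 kcal/mol taken off, give or take 1.4 kcal/mol; at least four counted steps in five bear that out. Checked on this step itself: 62.0 kcal/mol from the rule, 62.9 kcal/mol from the calculation, a distance of 0.9 kcal/mol, inside the margin.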